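A: The forecaster saw the two structures, the changing bonds, the level and the medium, and it saw no number of the calculation. Every energy and every distance along the path stayed hidden from it.

B: Then put the same drawing in front of me.

A: Here it is: `C[C:5](=O)[C@@:9]1(C)[CH:8]=[CH:1][C:7](OC(F)(F)F)=[CH:6]1>>C[C:5](=O)[C@H:6]1[C:9](C)=[CH:8][CH:1]=[C:7]1OC(F)(F)F`.

B: Read the left side for me.

A: The reactant holds a five-membered carbon ring. One ring carbon, C9, is saturated and carries a methyl group and the acetyl group, joined through its carbonyl carbon C5. The ring has two double bonds, C1-C8 and C6-C7, and C7 bears the trifluoromethoxy group. C6 is a direct neighbour of C9.

B: And the right side?

A: The acetyl group now stands on C6, the new saturated ring carbon, which keeps its hydrogen. C9 keeps its methyl group and has become part of a double bond. So C5-C9 breaks and C5-C6 forms. C9-C8 and C7-C1 each rise to a double bond, and C1-C8 and C6-C7 each drop to a single bond.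

B: What class does that make it?

A: As drawn, from left to right, this step is a [1,5]-sigmatropic shift of an acyl group around a cyclopentadiene ring.

B: What did the forecaster reason from those structures?

A: It reasoned that the carbonyl carbon could accept electron density from the diene. The forecaster pictured a bridge of three centres with C5 spanning C9 and C6. Such a bridge should keep the barrier below what an alkyl group would need. It expected no large electronic effect from the trifluoromethoxy group or the methyl group.

B: And the partial bonds?

A: The forecaster reasoned that a bridge of this kind would hold C5-C6 and C5-C9 close to each other in length. It expected each of them to be stretched past an ordinary single bond.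

B: Where along the path should the transition state lie?

A: The forecaster expected the product to be somewhat more stable than the reactant. It reasoned that this would push the transition state a little toward the reactant side. It concluded that the bridge should outweigh this push and leave the transition state central.

B: Now the calculation. Take the breaking bond.

A: The calculation starts from a C5-C9 distance of 1.55 Å at the reactant end of the path. Next comes a C5-C9 distance of 1.97 Å at the transition state. The forecast of 2.08 Å for C5-C9 was 0.11 Å too long, which counts as a hit.

B: And the forming bond, C5-C6?

A: The optimised structure has a C5-C6 distance of 1.95 Å. The forecast of 2.18 Å for C5-C6 was 0.23 Å too long. The path ends on a C5-C6 distance of 1.55 Å at the product end of the path.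

B: Side by side, how do the two partial bonds compare?

A: C5-C6 at the transition state, 1.95 Å, and C5-C9, 1.97 Å, are about the same.

B: How high does the path climb?

A: The setting, unless another is named: electronic energy, ωB97M-V/def2-TZVP//B3LYP-D3(BJ)/def2-SVP, the gas phase, with a barrier measured from the minimum at the reactant end of the path. The calculation gives a barrier that comes to 27.3 kcal/mol above the minimum at the reactant end of the path, in electronic energy at ωB97M-V/def2-TZVP//B3LYP-D3(BJ)/def2-SVP in the gas phase. The blind forecast of 21.0 kcal/mol for the barrier in electronic energy above the minimum at the reactant end of the path at ωB97M-V/def2-TZVP//B3LYP-D3(BJ)/def2-SVP in the gas phase was 6.3 kcal/mol too low.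

B: And the two ends of the path, one against the other?

A: Between reactant and product lies a reaction energy that comes to -1.5 kcal/mol between the minima at the two ends of the path, in electronic energy at ωB97M-V/def2-TZVP//B3LYP-D3(BJ)/def2-SVP in the gas phase.

B: Then the look of the transition state. What do the bonds show there?

A: By bond order is meant the Wiberg bond order in the IAO basis, by charge the IAO charge, at B3LYP-D3(BJ)/def2-SVP. At C5 the computed structure has a C5-C6 bond order of 0.39 at the transition state and a C5-C9 bond order of 0.40.

B: And inside the ring?

A: The ring carries a C9-C8 bond order of 1.32 and a C7-C1 bond order of 1.36. Alongside stand a C6-C7 bond order of 1.34 and a C1-C8 bond order of 1.45.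

B: How far along is each of the two bonds at C5?

A: C5-C6 has made 41% of its change in bond order, and C5-C9 has made 58% of its change in bond order. The two forming and breaking bonds have made 49% of their change in bond order on average. The blind forecast that the transition state would be central holds: the transition state is central.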